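A: Start with what the forecaster could see. It had the two drawn structures, the list of bonds that change, the level and the medium. It had no energy, no length and no bond order from the calculation.

B: And the structures themselves?

A: The reactant is `Oc1ccc([C:3](/[CH:4]=[CH:7]\[CH:6]=[CH2:8])=[CH2:2])cc1`, an open chain of six carbon atoms with three double bonds. C3 carries a phenyl ring with a hydroxy group in the para position. The product is `Oc1ccc([C:3]2=[CH:4][CH:7]=[CH:6][CH2:8][CH2:2]2)cc1`.

B: So the two methylene ends, C8 and C2, are joined.

A: Yes. C8-C2 forms, and a six-membered ring with two double bonds results. C6-C7 rises to a double bond and C4-C3 rises to a double bond. C8-C6 drops to a single bond, and so do C7-C4 and C3-C2.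

B: The central double bond, how is it drawn?

A: Cis, so both ends lie on the same side of it as drawn. The forecaster reasoned that the step would need only a turning of the two methylene ends and then the closure.

B: What did it make of the aryl group?

A: The forecaster thought that the aryl group on C3 would do little at the reacting ends, since it is tied to the new bond only indirectly. It expected the hydroxy group to be a remote spectator. The barrier should then lie close to that of the plain triene, it argued. It could be pushed up slightly, the forecaster thought, by conjugation lost between the aryl ring and the chain on twisting.

B: And the geometry of the saddle point?

A: The forecaster pictured a cyclic six-electron transition state. It expected a C8-C2 distance short of the reactant's contact yet not that of a full bond.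

B: Its place along the path?

A: The forecaster reasoned that energy should be released, because a sigma bond replaces a pi bond. That would pull the saddle point toward the reactant side, it thought. It judged that the reorganisation of the skeleton would offset this, so its guess was central.

B: Then to the calculation. Begin with the new bond.

A: The optimised saddle point has C8-C2 measuring 2.27 Å at the transition state, and the ring ends with C8-C2 measuring 1.53 Å at the product end of the path. On that distance, the blind forecast of 2.20 Å for C8-C2 at the transition state is 0.07 Å shorter than the calculated value and counts as a hit.

B: How far have the bonds come there? Give me the convention too.

A: The convention: bond orders are Wiberg bond orders in the IAO basis and charges are IAO charges, at B3LYP-D3(BJ)/def2-SVP. The closing bond shows a C8-C2 bond order of 0.42 at the transition state, and C8-C2 has made 40% of its change in bond order.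

B: The three bonds drawn double in the reactant?

A: They stand at a C8-C6 bond order of 1.49 at the transition state, a C7-C4 bond order of 1.46 and a C3-C2 bond order of 1.43.

B: And the two drawn single?

A: There the calculation finds a C6-C7 bond order of 1.41 and a C4-C3 bond order of 1.34. As to the course, along the path the bonds change in one stage.

B: Do the ends take up charge?

A: C8 goes from a charge of -0.28 e on C8 at the reactant end of the path to a charge of -0.26 e on C8 at the transition state. C2 goes from a charge of -0.30 e on C2 at the reactant end of the path to a charge of -0.28 e on C2 at the transition state.

B: Where does that put the saddle point?

A: The blind forecast that the transition state would be central holds: the saddle point is central.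

B: Now the energies. Which convention?

A: This one: unless something else is named, an energy here is an electronic energy at B3LYP-D3(BJ)/def2-TZVP on geometries from B3LYP-D3(BJ)/def2-SVP in the gas phase, and a barrier is counted from the reactant at its lowest located minimum. The ring closure comes with a reaction energy of -17.9 kcal/mol in electronic energy between the separate, relaxed molecules of the two sides at B3LYP-D3(BJ)/def2-TZVP//B3LYP-D3(BJ)/def2-SVP in the gas phase.

B: Does a surrounding medium touch the barrier?

A: In the continuum treatment, going from the gas phase to a conductor-like polarizable continuum model of toluene at B3LYP-D3(BJ)/def2-SVP, in electronic energy, moves the barrier, counted from the reactant at its lowest located minimum, by 0.1 kcal/mol, which counts as about the same. For the second medium, going from the gas phase to the SMD (solvation model based on density) continuum model of acetonitrile at B3LYP-D3(BJ)/def2-SVP, in electronic energy, lowers the barrier, counted from the reactant at its lowest located minimum, by 1.3 kcal/mol.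

B: And the barrier itself?

A: The climb to the saddle point is a barrier in electronic energy above the reactant at its lowest located minimum at B3LYP-D3(BJ)/def2-TZVP//B3LYP-D3(BJ)/def2-SVP in the gas phase that comes to 24.9 kcal/mol.

B: Against what was forecast?

A: The blind forecast of 30.0 kcal/mol for the barrier in electronic energy above the reactant at its lowest located minimum at B3LYP-D3(BJ)/def2-TZVP//B3LYP-D3(BJ)/def2-SVP in the gas phase lies 5.1 kcal/mol over the calculated value.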